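Start with what sits on the reacting atoms, as you can read it off the structures. The left-hand molecule, `[CH3:3][OH:4]`, is methanol: C3 is a methyl carbon bearing three hydrogens, among them H3, and the hydroxyl group O4-H4. The right-hand molecule, `CCOC[CH:2]=[O:7]`, is an aldehyde: the carbonyl carbon C2 carries one hydrogen and a methylene group, and that methylene group carries the ethoxy group through its ether oxygen. O7 is the carbonyl oxygen and bears nothing else. The whole step, with labels on the reacting atoms, runs `[CH3:3][OH:4].CCOC[CH:2]=[O:7]>>[CH2:3]=[O:4].CCOC[CH2:2][OH:7]`. As drawn, from left to right, this step is an uncatalysed transfer of two hydrogens from an alcohol to a carbonyl group.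

Which bonds change? Two bonds break and two form. Where does each hydrogen go? H3 leaves the carbon of methanol: the H3-C3 bond breaks, and H3-C2 is the new bond at the aldehyde carbon. H4 leaves the oxygen of methanol: the O4-H4 bond breaks, and H4-O7 is the new bond at the carbonyl oxygen. What of the heavy atoms? C3-O4 rises to a double bond, and C2-O7 drops to a single bond. The two carbon skeletons stay apart, and the ethoxy group and the methylene group next to C2 take no part in any bond change. What you get is formaldehyde, `[CH2:3]=[O:4]`, with a double bond from C3 to O4, and an alcohol, `CCOC[CH2:2][OH:7]`, where C2 has gained H3 and O7 bears the former H4 as a new hydroxyl group.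

Geometries from B3LYP-D3(BJ)/def2-SVP; on them electronic energies in the gas phase, barriers from the separated molecules. At B3LYP-D3(BJ)/def2-SVP this step's barrier is 20.5 kcal/mol, at B3LYP-D3(BJ)/def2-TZVP 26.2 kcal/mol: a move by +5.7 kcal/mol. In its class, 92 steps computed alike, the same change comes to +5.5 kcal/mol in the median and to between +4.6 kcal/mol and +6.2 kcal/mol in eight of ten: this step lies inside that span. The barrier at B3LYP-D3(BJ)/def2-SVP with the class's median added came within 0.9 kcal/mol of the barrier at B3LYP-D3(BJ)/def2-TZVP in eight of ten or more of these steps: allow for as much on a next step of the class. For this step the sum is 26.0 kcal/mol and the barrier at B3LYP-D3(BJ)/def2-TZVP 26.2 kcal/mol: 0.2 kcal/mol apart, within the allowance; without the median added the miss is 5.7 kcal/mol; this step is itself among the 92 steps counted.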